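`C[CH:1]([NH:5][CH2:2]N)[CH:7](O)O`

On C1 of the amine `C[CH:1]([NH:5][CH2:2]N)[CH:7](O)O` sit a methyl group, one hydrogen, the nitrogen N5 and C7, a carbon that carries two hydroxyl groups and one hydrogen. N5 bears one hydrogen and links C1 to C2, a methylene carbon with an amino group on it. C2 therefore stands between two nitrogens, while C7 stands on two oxygens. H2 is one of the two hydrogens on C2. The reactant has no ring and no multiple bond, and none of its atoms bears a formal charge. The step is drawn as `C[CH:1]([NH:5][CH2:2]N)[CH:7](O)O>>C[CH-:1]/[NH+:5]=[CH:2]/N.O[CH2:7]O`. Steps of two public data sets, computed anew, with the same pattern of forming, breaking and order-changing bonds between the same elements make up its class. One molecule goes in and two come out. C7-C1 breaks, which detaches C7 and its two hydroxyl groups from the chain. C2-H2 breaks at the far end of the chain, and C7-H2 forms. In the reactant, C2 and C7 are linked through N5 and C1, so H2 passes between two carbons that share no bond. One product is methanediol, `O[CH2:7]O`, in which C7 bears two hydroxyl groups and two hydrogens, the former H2 among them. The other product is `C[CH-:1]/[NH+:5]=[CH:2]/N`, which is new in its double bond between N5 and C2 and in its pair of formal charges. N5 bears the positive charge and keeps its hydrogen, C2 has its amino group and one hydrogen, and C1 bears the negative charge along with its methyl group and one hydrogen. Both barriers are electronic energies in the gas phase, counted from the minimum at the reactant end of the path, on geometries from B3LYP-D3(BJ)/def2-SVP. At M06-2X/def2-TZVP this step's barrier is 89.5 kcal/mol, at ωB97M-V/def2-TZVP 89.8 kcal/mol: a move by +0.3 kcal/mol. The 79 steps of its class computed alike show +0.4 kcal/mol in the median for that change, eight of ten between -0.1 kcal/mol and +0.8 kcal/mol: this step lies inside that span. The class's median move, +0.4 kcal/mol, is small: what counts on a next step of this class computed alike is the allowance: the barrier at M06-2X/def2-TZVP with the median added came within 0.5 kcal/mol of the barrier at ωB97M-V/def2-TZVP in eight of ten or more of these steps. This step's own sum, 89.9 kcal/mol, misses its barrier at ωB97M-V/def2-TZVP by 0.1 kcal/mol: within the allowance; taken as it is, the barrier at M06-2X/def2-TZVP misses that at ωB97M-V/def2-TZVP by 0.3 kcal/mol; this step is one of the 79 steps counted.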